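What barrier, what lengths of the two forming bonds and what position of the transition state along the path belong to the step `CO[c:1]1[cH:4][cH:9]oc(=O)[cH:2]1.CS[C:7]#[C:3]C>>CO[C:1]1=[CH:4][C@H:9]2OC(=O)[C@@H:2]1[C:7](SC)=[C:3]2C`?

At first sight the forecaster reasoned that the pyrone ring would act as a four-carbon diene across C2, C1, C4 and C9, and that the alkyne would supply C7 and C3. The step drawn here, read from left to right, is a Diels-Alder reaction of a 2-pyrone with an alkyne. Partner A is `CO[c:1]1[cH:4][cH:9]oc(=O)[cH:2]1`, which bears C1, C2, C4 and C9, and partner B is `C[C:3]#[C:7]SC`, which bears C3 and C7.

As drawn, C1 carries the methoxy group, C2 stands between C1 and the lactone carbonyl, and C9 is joined to the ring oxygen. In the alkyne, C7 carries the methylthio group and C3 carries the methyl group. Two bonds form, C2-C7 and C9-C3. C1-C4 rises to a double bond, C2-C1 and C4-C9 each drop to a single bond, and C7-C3 goes from a triple to a double bond.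

The forecaster reasoned that the methoxy group would push electron density to C2 and make it the more nucleophilic end of the diene. It reasoned that C9 would be comparatively poor in electrons. The methylthio group was thought to leave C7 as the more accepting carbon of the alkyne. The forecaster expected C2 to pair with C7, so C2-C7 should be the shorter forming bond at the saddle point and C9-C3 should trail it. The forecaster reasoned that an alkyne would be a poorer partner than an alkene, and that the pyrone would have to give up part of its ring stabilisation. It expected the donor-acceptor polarisation to help only modestly. The forecaster concluded from a moderate asynchrony and two long forming bonds that the transition state would be central.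

Now the calculation. Along the path the bonds change in one stage. The reference for both new bonds is C2-C7 at 1.53 Å at the product end of the path and C9-C3 at 1.53 Å. The optimised saddle point has C2-C7 at 2.36 Å at the transition state. The forecast of 2.15 Å for C2-C7 is 0.21 Å shorter than the calculated value. The same structure has C9-C3 at 2.10 Å. The forecast of 2.50 Å for C9-C3 is 0.40 Å longer than the calculated value.

How far have the bonds come at that point? For this question, the bond orders are of Wiberg's kind, in the IAO basis and the charges are IAO charges, at B3LYP-D3(BJ)/def2-SVP. The forming bonds stand at C2-C7 with a bond order of 0.27 at the transition state and C9-C3 with a bond order of 0.41. Within the pyrone ring the saddle point has C1-C4 with a bond order of 1.36, C2-C1 with a bond order of 1.33 and C4-C9 with a bond order of 1.36. The former triple bond has C7-C3 with a bond order of 2.30. C2-C7 has covered 28% of the way to its product bond order, and C9-C3 has covered 42% of the way to its product bond order. The two forming bonds have made 35% of their change in bond order on average, with a synchronicity of 0.80 at the transition state. The blind forecast that the transition state would be central does not hold: the saddle point is early.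

What remains is the height of the climb. Energies are given in electronic energy at ωB97M-V/def2-TZVP//B3LYP-D3(BJ)/def2-SVP in the gas phase, unless something else is named, and a barrier is counted from the complex of the two partners. For the frontier orbitals, the gap from the HOMO of partner B to the LUMO of partner A at B3LYP-D3(BJ)/def2-SVP, 4.4 eV, is smaller than the gap from the HOMO of partner A to the LUMO of partner B at B3LYP-D3(BJ)/def2-SVP, 6.7 eV. At the saddle point, partner B has given up 0.04 e of charge at the transition state, and partner A has taken up 0.04 e of charge at the transition state. Reshaping the two molecules costs energy, and the electronic distortion energy of partner A at B3LYP-D3(BJ)/def2-SVP in the gas phase, 22.1 kcal/mol, is larger than that of partner B, 18.1 kcal/mol. The 22.1 kcal/mol of electronic energy to distort partner A, the 18.1 kcal/mol of electronic energy to distort partner B and the electronic interaction energy of -18.1 kcal/mol between them add up to the barrier of 22.1 kcal/mol in electronic energy above the separated molecules at B3LYP-D3(BJ)/def2-SVP in the gas phase. The step as a whole has a reaction energy of -25.0 kcal/mol in electronic energy between the minima at the two ends of the path at ωB97M-V/def2-TZVP//B3LYP-D3(BJ)/def2-SVP in the gas phase. The answer for the climb from the complex is a barrier in electronic energy above the complex of the two partners at ωB97M-V/def2-TZVP//B3LYP-D3(BJ)/def2-SVP in the gas phase that comes to 35.2 kcal/mol. The blind forecast of 27.0 kcal/mol for the barrier in electronic energy above the complex of the two partners at ωB97M-V/def2-TZVP//B3LYP-D3(BJ)/def2-SVP in the gas phase lies 8.2 kcal/mol under the calculated value.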